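The groups on the reacting atoms can be read straight from the drawing of `C=[C:1]([CH:3]=O)/[C:9](C)=[N:5]/O>>C=[C:1]=[C:9](C)[N:5](O)[CH:3]=O`: C1 carries a methylene end and a formyl group, C9 a methyl group, and N5 a hydroxyl group. What changes in this step is this: a carbon-nitrogen bond forms, a carbon-carbon bond breaks, a carbon-carbon single bond becomes a double bond and a carbon-nitrogen double bond becomes a single bond; the class of this step holds steps that start from one molecule, taken from a public data set and computed anew, that share one pattern of such changes with it. In the steps of one class the same bonds change and the same ones share an atom; the members have at most 10 non-hydrogen atoms. The reactant is an open chain without charge, the oxime of a ketone whose other substituent at C9 is the vinylic carbon C1. C9 is doubly bonded to N5 and singly bonded to C1, and C1 holds the formyl carbon C3 by a single bond and the methylene carbon by a double bond. C3 bears one hydrogen and a doubly bonded oxygen. Between C3 and N5 the chain runs through C1 and C9, and these two end atoms share no bond as drawn. In the step C3-N5 forms and C1-C3 breaks, which passes the formyl group from carbon to nitrogen. C9-C1 rises to a double bond and C9-N5 drops to a single bond. At the saddle point the reacting atoms C1, C3, N5 and C9 form a ring of four atoms. New in the product are the two adjacent double bonds of an allene, spanning the methylene carbon, C1 and C9, and the formyl group on N5, which now bears it beside the hydroxyl group. In this class one molecule passes through the saddle point; its barriers here are measured from the minimum at the reactant end of the path, at B3LYP-D3(BJ)/def2-SVP, gas phase, on that level's own geometries and harmonic frequencies. Zero-point energy is what a molecule's vibrations keep at absolute zero; a barrier takes in its change from starting point to saddle point. This step's barrier goes from 55.7 kcal/mol in electronic energy to 53.6 kcal/mol with zero-point energy: by -2.1 kcal/mol. In the 281 steps counted for this class the median correction is -2.1 kcal/mol, four in five from -3.2 kcal/mol to -1.4 kcal/mol; this step's correction lies inside that range. A margin of 1.1 kcal/mol around the electronic barrier less 2.1 kcal/mol took in at least four in five of these steps: keep it for a further step. For this step the median correction gives 53.6 kcal/mol, the computed barrier 53.6 kcal/mol: a gap of 0.0 kcal/mol, inside the margin.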